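`FC(F)(F)[C:8]([CH:6]=[CH2:5])=[CH2:2].CC(=O)OC[CH:4]=[O:1]`

Six atoms make up the ring in which the bonds change at the saddle point, namely C2, C8, C6, C5, O1 and C4, and each of them carries its label in the reaction as drawn: `FC(F)(F)[C:8]([CH:6]=[CH2:5])=[CH2:2].CC(=O)OC[CH:4]=[O:1]>>CC(=O)OC[C@@H:4]1[CH2:2][C:8](C(F)(F)F)=[CH:6][CH2:5][O:1]1`. The step drawn here, read from left to right, is a hetero-Diels-Alder reaction of a diene with a heterodienophile. On the left, `[CH2:5]=[CH:6][C:8](=[CH2:2])C(F)(F)F` is the diene, with the trifluoromethyl group on C8, and `CC(=O)OC[CH:4]=[O:1]` is the partner, an aldehyde whose C4 carries the acetoxymethyl group. Two bonds form, C2-C4 and C5-O1. C4-O1 drops to a single bond, C2-C8 and C6-C5 each drop to a single bond, and C8-C6 rises to a double bond. The product `CC(=O)OC[C@@H:4]1[CH2:2][C:8](C(F)(F)F)=[CH:6][CH2:5][O:1]1` is a six-membered ring containing O1, with the trifluoromethyl group on C8 and the acetoxymethyl group on C4. The transition state is exo, with the acetoxymethyl group as the reference group.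

The saddle point and the minima on both sides were optimised at B3LYP-D3(BJ)/def2-SVP, and every other level here is a single point on those geometries. Anyone planning this reaction wants to know the price of the step. How high is the barrier, what is the reaction energy, and how far do those numbers differ from level to level? Unless the sentence names something else, read every energy as electronic energy at B3LYP-D3(BJ)/def2-SVP in the gas phase and every barrier as measured from the separated molecules. For the saddle point, the calculation finds an 18.5 kcal/mol barrier in electronic energy above the separated molecules at B3LYP-D3(BJ)/def2-SVP in the gas phase. The step as a whole comes with a reaction energy that comes to -32.9 kcal/mol in electronic energy between the separate, relaxed molecules of the two sides at B3LYP-D3(BJ)/def2-SVP in the gas phase.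

The first name to take up is B3LYP/6-31G(d). The saddle point stands at a 25.3 kcal/mol barrier in electronic energy above the separated molecules at B3LYP/6-31G(d)//B3LYP-D3(BJ)/def2-SVP in the gas phase. The whole step then has a reaction energy that comes to -25.6 kcal/mol in electronic energy between the separate, relaxed molecules of the two sides at B3LYP/6-31G(d)//B3LYP-D3(BJ)/def2-SVP in the gas phase. With B3LYP-D3(BJ)/def2-SVP as the reference, B3LYP/6-31G(d)//B3LYP-D3(BJ)/def2-SVP gives a barrier, counted from the separated molecules, that is 6.8 kcal/mol higher, in electronic energy in the gas phase.

Next comes another functional with another basis set, PBE0-D3(BJ)/def2-TZVP. Here the saddle point carries a 19.6 kcal/mol barrier in electronic energy above the separated molecules at PBE0-D3(BJ)/def2-TZVP//B3LYP-D3(BJ)/def2-SVP in the gas phase. Product against reactants, the computed figure is a reaction energy that comes to -35.2 kcal/mol in electronic energy between the separate, relaxed molecules of the two sides at PBE0-D3(BJ)/def2-TZVP//B3LYP-D3(BJ)/def2-SVP in the gas phase. With B3LYP-D3(BJ)/def2-SVP as the reference, PBE0-D3(BJ)/def2-TZVP//B3LYP-D3(BJ)/def2-SVP gives a barrier, counted from the separated molecules, that is 1.1 kcal/mol higher, in electronic energy in the gas phase.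

The remaining name is ωB97X-D/def2-TZVP. On the same geometries, the calculation yields a 25.5 kcal/mol barrier in electronic energy above the separated molecules at ωB97X-D/def2-TZVP//B3LYP-D3(BJ)/def2-SVP in the gas phase. On the two ends of the step it yields a reaction energy that comes to -31.3 kcal/mol in electronic energy between the separate, relaxed molecules of the two sides at ωB97X-D/def2-TZVP//B3LYP-D3(BJ)/def2-SVP in the gas phase. With B3LYP-D3(BJ)/def2-SVP as the reference, ωB97X-D/def2-TZVP//B3LYP-D3(BJ)/def2-SVP gives a barrier, counted from the separated molecules, that is 7.0 kcal/mol higher, in electronic energy in the gas phase.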